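`Fc1c(F)c(F)c(-c2ccc[n:6]c2)c(F)c1F.C[C:1](=[O:8])[O:5][OH:3]`

Around N6 in `Fc1c(F)c(F)c(-c2ccc[n:6]c2)c(F)c1F.C[C:1](=[O:8])[O:5][OH:3]>>Fc1c(F)c(F)c(-c2ccc[n+:6]([O-:3])c2)c(F)c1F.C[C:1]([OH:8])=[O:5]` the pyridine ring has two neighbouring carbons, each with one hydrogen, and N6 itself carries only its two ring bonds. One of those neighbours is bonded to the ring carbon bearing the pentafluorophenyl group, which hangs on through a single carbon-carbon bond. On the peracid, C1 has a methyl group, a double bond to O8 and a single bond to O5. O5 is joined to O3, and O3 carries H3. As drawn, from left to right, this step is an oxidation of a pyridine at nitrogen to its N-oxide by a peracid.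

Now the bonds, one at a time. N6-O3 forms, giving N6 its new substituent. O3-O5 breaks: that's the peroxide link gone. O3-H3 breaks and H3-O8 forms, with H3 ending up on the old carbonyl oxygen. C1-O8 drops to a single bond, and O5-C1 rises to a double bond. New in the pyridine product: N6 bears a formal plus charge and O3 a formal minus charge, with O3 bonded to N6 alone. In the other product, C1 carries a hydroxyl group made of O8 and the former H3, and O5 is now its carbonyl oxygen.

Both barriers are electronic energies in the gas phase, counted from the separated molecules, on geometries from B3LYP-D3(BJ)/def2-SVP. From M06-2X/def2-TZVP to ωB97M-V/def2-TZVP this step's barrier goes from 27.9 kcal/mol to 24.1 kcal/mol: by -3.8 kcal/mol. In its class 58 steps are computed alike, median move -3.8 kcal/mol; the middle eight tenths reach from -4.0 kcal/mol to -3.6 kcal/mol: this step lies inside that span. Take the barrier at M06-2X/def2-TZVP of a next step computed alike and add the median of its class; the barrier at ωB97M-V/def2-TZVP should lie within 0.2 kcal/mol of that: among the steps counted the allowance covered eight of ten or more. If nothing is added, this step's barrier at M06-2X/def2-TZVP is 3.8 kcal/mol off the one at ωB97M-V/def2-TZVP; once the median is added the distance is 0.0 kcal/mol (the sum: 24.1 kcal/mol): within the allowance. This step belongs to the 58 steps counted.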